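`COC(=O)[C:4](C#N)=[N+:7]=[N-:3].C[C:2]#[C:1]CO`

The ring in which the bonds change at the saddle point has five atoms, C4, N7 and N3 from the diazo compound and C1 and C2 from the alkyne, in the reaction `COC(=O)[C:4](C#N)=[N+:7]=[N-:3].C[C:2]#[C:1]CO>>COC(=O)[C@:4]1(C#N)[N:7]=[N:3][C:1](CO)=[C:2]1C`. Take the diazo compound from its carbon end. C4 carries the ester group and the cyano group, has no hydrogen, and is doubly bonded to N7, which bears the formal positive charge. N3 stands at the end of the chain and bears the formal negative charge. The chain of C4, N7 and N3 thus offers two end atoms, C4 and N3, joined through N7. The alkyne offers two carbons joined by a triple bond: C2 carries a methyl group and C1 a hydroxymethyl group. The two alkyne carbons are different, so two orientations can be drawn. This step is the one in which C4 meets C2, the carbon with the methyl group, and N3 meets C1, the carbon with the hydroxymethyl group.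

Two bonds form in the same step, C4-C2 and N3-C1. C4-N7 drops to a single bond and C2-C1 drops to a double bond. N7-N3 is drawn double in reactant and product alike. The product as drawn is a closed ring in which C4 is bonded to both N7 and C2 and has four single bonds, to the ester carbon, the cyano carbon, N7 and C2. C4 is a stereocentre in that drawing, the formal charges of the diazo unit are gone, and both nitrogens stay in the ring.

Energies are electronic, at B3LYP-D3(BJ)/def2-SVP; the barrier is counted from the complex of the two partners; each number in a solvent rests on single points at the gas-phase geometries and is set against the gas phase; 0.5 kcal/mol or less counts as about the same. For this ring closure the calculation finds a barrier of 26.3 kcal/mol in the gas phase. The conductor-like model raises the barrier by 0.8 kcal/mol in acetonitrile and raises it by 0.4 kcal/mol in toluene: the second counts as about the same as in the gas phase. The ester and cyano groups on C4 are drawn unchanged on both sides of the arrow. SMD raises the barrier by 0.5 kcal/mol in acetonitrile and raises it by 0.1 kcal/mol in toluene: both count as about the same as in the gas phase. The hydroxymethyl group on C1 and the methyl group on C2 are likewise drawn unchanged. The conductor-like model and SMD lie within 0.5 kcal/mol of each other in the barrier, for each solvent. By charge is meant the IAO charge. The labelled atoms are the diazo carbon C4, its two nitrogens N7 and N3, and the alkyne carbons C1 and C2; at them C4-C2 and N3-C1 form, C4-N7 drops to a single bond and C2-C1 drops to a double bond. At the transition state the labelled atoms bear 0.23 e less charge, signs aside, than at the reactant end of the path. Take 100 steps computed alike whose labelled atoms bear over 0.10 e less charge, signs aside, at the transition state: acetonitrile in the conductor-like model lowers the barrier in 31 of them, leaves it about the same in 36 and raises it in 33; this step is among the 33 with the higher barrier; in SMD acetonitrile leaves this step's barrier about the same.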